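Start with the groups on the reacting atoms in `Clc1ccc(S[C:9]([O:6][CH2:5][CH:1]=[CH2:3])=[S:8])cc1>>Clc1ccc(S[C:9](=[O:6])[S:8][CH2:3][CH:1]=[CH2:5])cc1`. The step drawn here, read from left to right, is a concerted [3,3] rearrangement of an O-allylic thiono compound to the S-allylic thiolo compound. In the reactant the central carbon C9 carries three groups: S8 as a thione sulfur by a double bond, O6 by a single bond, and a second sulfur that bears a para-chlorophenyl ring. O6 carries the allyl group: its methylene C5 is bonded to the oxygen, its inner carbon C1 bears one hydrogen, and its terminal methylene C3 is double-bonded to C1. The atoms S8, C9, O6, C5, C1 and C3 make up a chain of six, with S8 and C3 at its two ends. The new bond S8-C3 forms between those ends, and O6-C5, the middle bond of the chain, breaks. C9-O6 rises to a double bond and S8-C9 drops to a single bond. On the allyl side, C5-C1 rises to a double bond and C1-C3 drops to a single bond. In the product C9 is a carbonyl carbon between two sulfurs, S8 bears the allyl group through C3, and C5 is the terminal methylene. On geometries from B3LYP-D3(BJ)/def2-SVP throughout: electronic energies in the gas phase, with barriers from the reactant at its lowest located minimum. -1.0 kcal/mol: by so much this step's barrier moves from B3LYP/def2-SVP, 27.3 kcal/mol, to B3LYP-D3(BJ)/def2-SVP, 26.3 kcal/mol. The class's own record, 201 steps computed alike: a median move of -2.2 kcal/mol, eight of ten from -3.5 kcal/mol to -1.0 kcal/mol: this step lies at the upper edge of that span. The barrier at B3LYP-D3(BJ)/def2-SVP of a next step computed alike is estimated by its barrier at B3LYP/def2-SVP with the class's median added, give or take 1.3 kcal/mol: it held in eight of ten or more of these steps. Left as it stands, this step's 27.3 kcal/mol at B3LYP/def2-SVP lies 1.0 kcal/mol from its barrier at B3LYP-D3(BJ)/def2-SVP; the sum with the median, 25.1 kcal/mol, is 1.2 kcal/mol off, within the allowance; for this one step adding the median widens the miss. This step is itself among the 201 steps counted.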